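Oxazol-2-yl member: `O=[C:3]1[CH2:7]/[C:2](=C/c2ncco2)[O:8]1>>O=[C:3]=[O:8].C(c1ncco1)=[C:2]=[CH2:7]`. 3-furyl member: `O=[C:3]1[CH2:7]/[C:2](=C/c2ccoc2)[O:8]1>>O=[C:3]=[O:8].C(c1ccoc1)=[C:2]=[CH2:7]`. The pair shown is made of two reactions of a single class: from left to right as drawn, a loss of carbon dioxide from a 4-alkylidene beta-lactone to an allene each time.

A single group is swapped: the oxazol-2-yl member carries an oxazol-2-yl ring where the 3-furyl member carries a 3-furyl ring. On the left-hand side of each reaction stands one molecule, a four-membered lactone ring with an exocyclic double bond. In that molecule C3 is the carbonyl carbon, bonded to C7 and to O8, and C2 is bonded to C7 and to O8 and carries the exocyclic double bond. On the right-hand side stand two molecules: carbon dioxide, which holds C3 and O8, and an allene, which holds C2 as its central carbon and C7 as its methylene end. In both members C7-C3 breaks and O8-C2 breaks, which opens the ring; C7-C2 rises to a double bond, and C3-O8 rises to a double bond. The swapped ring stands one carbon away from C2 on both sides. It is bonded to the unlabelled carbon that is double-bonded to C2, and on the right-hand side that carbon is the other end of the allene.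

What is compared throughout is the reaction energy at B3LYP-D3(BJ)/def2-SVP in the gas phase; the structures of reactants and products were optimised once, at B3LYP-D3(BJ)/def2-SVP, and their harmonic frequencies come from that level too; for both members the reaction energy is taken between the separate, relaxed molecules of the two sides, right-hand side less left-hand side; two reaction energies within 1.0 kcal/mol of each other are too close to call; otherwise the more negative one is named as the lower; each free energy is that of ideal gases at 1 atm and 298.15 K; both reactions split one molecule into two; the entropy gained with the new free motion enters only the free energy, with a minus sign. The reaction energies in electronic energy are 0.7 kcal/mol (the oxazol-2-yl member) and 2.1 kcal/mol (the 3-furyl member), so that the oxazol-2-yl member lies 1.4 kcal/mol lower. In free energy the reaction energy of the oxazol-2-yl member is -13.4 kcal/mol and that of the 3-furyl member -12.1 kcal/mol: the oxazol-2-yl member is lower in reaction energy by 1.3 kcal/mol. Subtracting the oxazol-2-yl member's reaction energy from the 3-furyl member's gives the energy of a formal exchange: the 3-furyl member's reaction forwards, the oxazol-2-yl member's backwards. As the kind of energy changes, the oxazol-2-yl member's reaction energy shifts by -14.1 kcal/mol, the 3-furyl member's by -14.2 kcal/mol; the difference was +1.4 kcal/mol and becomes +1.3 kcal/mol: a change of 0.1 kcal/mol. From 42 reactions of this class 40 pairs were formed and counted: one reaction energy shifts by 14.2 kcal/mol and a pair's difference by 0.3 kcal/mol (median sizes); in eight pairs out of ten the difference changes by 0.6 kcal/mol at most; 20 pairs can be ranked in electronic energy, and in free energy the ranking is unchanged in 20, reversed in none and lost, as too close, in none; this pair is part of that count. Looking ahead to the next pair of this class, the difference in electronic energy is kept as the estimate in free energy, with 0.6 kcal/mol either way covering eight cases out of ten; the lower member stays the lower in 20 of 20 pairs that can be ranked; single reaction energies are shifted at least twice as much, 14.2 kcal/mol against 0.3 kcal/mol in the median; agreement between the two settings is counted; the accuracy of the harmonic treatment is a separate matter. This pair: a change of 0.1 kcal/mol in the difference, within the 0.6 kcal/mol that covers eight pairs in ten; and the oxazol-2-yl member keeps the lower reaction energy from electronic energy to free energy.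

How often such an estimate holds was counted on some computed cases of the class; for further cases it may hold less often.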